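The question is which carbon of the alkyne `C#CCl` bonds to which end of the ylide `[CH2-]/[N+](C)=C\c1ccc(F)cc1`, and how the barriers of the two orientations compare.

The labelled drawing `C/[N+:3]([CH2-:7])=[CH:9]/c1ccc(F)cc1.Cl[C:2]#[CH:1]>>C[N:3]1[CH2:7][CH:1]=[C:2](Cl)[C@H:9]1c1ccc(F)cc1` shows what sits on the reacting atoms. The ylide has two carbon ends, both bonded to N3, which also carries a methyl group and the formal positive charge. C7 is a bare methylene end with two hydrogens and the formal negative charge. C9 carries one hydrogen and the fluorophenyl group. In the alkyne, C2 holds the chlorine and C1 holds a hydrogen, and a triple bond joins the two.

Two orientations are open. On the path named substituted carbon at substituted carbon, C9-C2 and C7-C1 form. The product is `C[N:3]1[CH2:7][CH:1]=[C:2](Cl)[C@H:9]1c1ccc(F)cc1`, where the chlorine on C2 stands next to C9. On the path named substituted carbon at unsubstituted carbon, C9-C1 and C7-C2 form. The product is `C[N:3]1[CH2:7][C:2](Cl)=[CH:1][C@H:9]1c1ccc(F)cc1`, where the chlorine on C2 stands next to C7. Each product is a five-membered ring in which C9-N3 drops to a single bond and C1 and C2 are joined by a double bond. On both paths the reacting atoms form a ring of five atoms at the transition state.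

The forecaster reasoned that the highest occupied orbital of the ylide would sit mainly on C7 because the aryl group should spread density away from C9. It expected the empty orbital of the alkyne to have its larger lobe on C1, the carbon without the halogen. The forecaster argued that C7 should reach for C1, and that C9 would then pair with C2. The forecaster reasoned that forming C7-C1 would leave negative character on C2, where the chlorine should stabilise it. The forecaster thought that forming C7-C2 would instead put that character on the bare C1. It expected some cost where the aryl-bearing C9 would approach the chlorine-bearing C2. The forecaster judged that the electronic preference would outweigh that cost. The forecaster expected that the substituted carbon at substituted carbon path would have the lower barrier.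

The setting, unless another is named: electronic energy, ωB97M-V/def2-TZVP//B3LYP-D3(BJ)/def2-SVP, the gas phase, with a barrier measured from the separated molecules. The blind forecast that the substituted carbon at substituted carbon path would have the lower barrier does not hold: the barrier in electronic energy above the separated molecules at ωB97M-V/def2-TZVP//B3LYP-D3(BJ)/def2-SVP in the gas phase on the substituted carbon at substituted carbon path, 1.0 kcal/mol, and that on the substituted carbon at unsubstituted carbon path, 1.2 kcal/mol, are about the same. Set side by side, the barrier in electronic energy above the separated molecules at ωB97M-V/def2-TZVP//B3LYP-D3(BJ)/def2-SVP in the gas phase of the substituted carbon at unsubstituted carbon path and that of the substituted carbon at substituted carbon path lie 0.2 kcal/mol apart, which counts as about the same. The substituted carbon at substituted carbon path and the substituted carbon at unsubstituted carbon path lie too close to name a winner.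

What do the two saddle points look like? By bond order is meant the Wiberg bond order in the IAO basis, at B3LYP-D3(BJ)/def2-SVP. The transition state is early in both paths. For the bonds that close the ring, C9-C2 has made 16% of its change in bond order at the transition state of the substituted carbon at substituted carbon path, and C7-C1 has made 18% of its change in bond order. C7-C1 and C9-C2 are about equally far along at the transition state of the substituted carbon at substituted carbon path. Turning to the rival path, C9-C1 has made 15% of its change in bond order at the transition state of the substituted carbon at unsubstituted carbon path, and C7-C2 has made 20% of its change in bond order. At the transition state of the substituted carbon at unsubstituted carbon path, C7-C2 and C9-C1 are about equally far along.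

Across the pair, the mean share of their change in bond order that the two forming bonds have made at the transition state of the substituted carbon at substituted carbon path, 17%, and that at the transition state of the substituted carbon at unsubstituted carbon path, 18%, are about the same. On how evenly the two new bonds advance, the synchronicity at the transition state of the substituted carbon at substituted carbon path, 0.93, is larger than that at the transition state of the substituted carbon at unsubstituted carbon path, 0.87.

The products come next. The reaction energy in electronic energy between the separate, relaxed molecules of the two sides at ωB97M-V/def2-TZVP//B3LYP-D3(BJ)/def2-SVP in the gas phase on the substituted carbon at substituted carbon path, -94.0 kcal/mol, and that on the substituted carbon at unsubstituted carbon path, -93.7 kcal/mol, are about the same. One further comparison remains, on the barriers: the barrier in electronic energy above the separated molecules at B3LYP-D3(BJ)/def2-SVP in the gas phase on the substituted carbon at substituted carbon path, -1.3 kcal/mol, and that on the substituted carbon at unsubstituted carbon path, -0.7 kcal/mol, are about the same.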